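`FC(F)(F)[C:2]#[N+:1][N-:6]c1ccccc1.C[CH:5]=[O:7]`

Which bonds have to be made and broken when C2, N1 and N6 of one molecule meet C5 and O7 of the other in this reaction: `FC(F)(F)[C:2]#[N+:1][N-:6]c1ccccc1.C[CH:5]=[O:7]>>C[C@@H:5]1[N:6](c2ccccc2)[N:1]=[C:2](C(F)(F)F)[O:7]1`? The step drawn here, read from left to right, is a 1,3-dipolar cycloaddition of a nitrile imine to a carbonyl group.

Start with the left-hand molecule, `FC(F)(F)[C:2]#[N+:1][N-:6]c1ccccc1`. You have a chain of three atoms, C2, N1 and N6. C2 is joined to N1 by a triple bond, N1 carries the formal positive charge and N6 the formal negative charge. What sits at the two ends of the chain? C2 bears a trifluoromethyl group and N6 bears a phenyl group. The partner, `C[CH:5]=[O:7]`, is acetaldehyde: C5 carries a methyl group and a hydrogen, and a double bond joins it to O7.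

Now the bonds. Two bonds form, C2-O7 and N6-C5. What happens to the bonds already there? C2-N1 drops to a double bond, and O7-C5 drops to a single bond. N1-N6 is drawn single on both sides of the arrow. Does anything break outright? No: every atom of both molecules stays in the product, and each pair of atoms bonded at the start is still bonded at the end.

Which atoms make up the saddle point's ring? C2, N1, N6, C5 and O7 form a ring of five atoms there.

What is new in the product, `C[C@H:5]1[O:7][C:2](C(F)(F)F)=[N:1][N:6]1c1ccccc1`? It is a neutral five-membered ring with the formal charges gone. C2 now bears O7, N6 now bears C5, and C5 is drawn with one defined configuration, carrying O7, N6, the methyl group and the hydrogen.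

Counted from the separated molecules: electronic energies, gas phase, geometries from B3LYP-D3(BJ)/def2-SVP throughout. This step's barrier reads 9.9 kcal/mol at M06-2X/def2-TZVP and 7.3 kcal/mol at ωB97M-V/def2-TZVP, a move by -2.6 kcal/mol. The class's own record, 44 steps computed alike: a median move of -2.1 kcal/mol, eight of ten from -2.9 kcal/mol to -1.5 kcal/mol: this step lies inside that span. Add the class's median to a barrier at M06-2X/def2-TZVP: in eight of ten or more of these steps the sum lay within 0.8 kcal/mol of the barrier at ωB97M-V/def2-TZVP; on a next step of the class allow for as much. For this step too the sum came within the allowance: 7.8 kcal/mol, 0.5 kcal/mol from its barrier at ωB97M-V/def2-TZVP; with nothing added the two barriers lie 2.6 kcal/mol apart; this step is one of the 44 steps counted.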